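In the reactant `C/[CH:3]=[CH:2]\[C:8](N)(N)[C:5](=O)O` the carbon C8 bears two amino groups, the carboxylic acid carbon C5 and the alkene carbon C2. C2 is joined by a double bond to C3, and C3 carries a methyl group and one hydrogen. In the product `C[C@@H:3]([C:5](=O)O)[CH:2]=[C:8](N)N` the acid group stands on C3, which has become a stereocentre with four different neighbours, while the two amino groups remain on C8. Reading one drawing against the other gives the bookkeeping of the step. The bond C8-C5 breaks. The bond C5-C3 forms. C8-C2 rises to a double bond, and C2-C3 drops to a single bond. The acid group thus moves from one end of a chain of three carbon atoms to the other, and the double bond moves the opposite way. At the saddle point the reacting atoms C8, C2, C3 and C5 form a ring of four atoms.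

The drawings give the connectivity and nothing about cost. How high is the barrier for passing the acid carbon across this four-membered arrangement? Where does the product lie in energy relative to the reactant? And how far does either number depend on the level chosen for the energy, once the geometries are fixed? A convention is needed before any energy is quoted: the level is B3LYP-D3(BJ)/def2-SVP in the gas phase and the energies are given in electronic energy, unless something else is named; a barrier is counted from the minimum at the reactant end of the path.

The geometries of the saddle point and of the two adjoining minima come from that level, for which the calculation gives a 56.4 kcal/mol barrier in electronic energy above the minimum at the reactant end of the path at B3LYP-D3(BJ)/def2-SVP in the gas phase. The accompanying value for the whole step is a reaction energy of -15.1 kcal/mol in electronic energy between the minima at the two ends of the path at B3LYP-D3(BJ)/def2-SVP in the gas phase.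

The next level in order of name is the one without the dispersion correction, evaluated as a single point on the same set of structures. It yields a 56.2 kcal/mol barrier in electronic energy above the minimum at the reactant end of the path at B3LYP/def2-SVP//B3LYP-D3(BJ)/def2-SVP in the gas phase, beside a reaction energy of -15.7 kcal/mol in electronic energy between the minima at the two ends of the path at B3LYP/def2-SVP//B3LYP-D3(BJ)/def2-SVP in the gas phase. As for the correction itself, at B3LYP-D3(BJ)/def2-SVP, in electronic energy, the D3(BJ) dispersion term moves the barrier, counted from the minimum at the reactant end of the path, by 0.2 kcal/mol, which counts as about the same.

The remaining level differs in both its density functional and its basis set. Here the single points return a 62.7 kcal/mol barrier in electronic energy above the minimum at the reactant end of the path at M06-2X/def2-TZVP//B3LYP-D3(BJ)/def2-SVP in the gas phase, with a reaction energy of -13.3 kcal/mol in electronic energy between the minima at the two ends of the path at M06-2X/def2-TZVP//B3LYP-D3(BJ)/def2-SVP in the gas phase. For this one saddle point, set against B3LYP-D3(BJ)/def2-SVP, M06-2X/def2-TZVP//B3LYP-D3(BJ)/def2-SVP raises the barrier, counted from the minimum at the reactant end of the path, by 6.3 kcal/mol, both in electronic energy in the gas phase.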